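I read the drawn structures before anything else. The first member is this reaction: `C/[CH:8]=[CH:9]/[CH:3]=[CH2:4].C/[N:5]=[CH:2]/C1OCCO1>>C[C@H:8]1[CH:9]=[CH:3][CH2:4][C@H:2](C2OCCO2)[N:5]1C`. The diene is `[CH2:4]=[CH:3]/[CH:9]=[CH:8]/C`, with a methyl group on C8, and C4 is its bare methylene end. The first imine is `C/[N:5]=[CH:2]/C1OCCO1`. It carries a methyl group on N5 and a 1,3-dioxolan-2-yl ring on C2. The second imine is `C/[N:5]=[CH:2]/C1CC1`, with a cyclopropyl ring on C2 in that place. The one change sits directly on C2, an atom that gains a bond. Two bonds form in the same step, C4-C2 and C8-N5. C2-N5, C3-C4 and C8-C9 drop to single bonds and C3-C9 rises to a double bond. I count the new ring: six atoms.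

The forecaster reasoned that the two oxygens on one ring carbon would pull electron density away and lower the empty orbital of the imine. It reasoned that the cyclopropyl ring would donate weakly and raise that orbital. The forecaster concluded that the 1,3-dioxolan-2-yl member would have the lower barrier, and it guessed a size for the gap.

The setting I keep from here on: the setting, unless another is named: electronic energy, ωB97M-V/def2-TZVP//B3LYP-D3(BJ)/def2-SVP, the gas phase, with a barrier measured from the separated molecules. Computed barriers now: the blind forecast that the 1,3-dioxolan-2-yl member would have the lower barrier holds: the barrier in electronic energy above the separated molecules at ωB97M-V/def2-TZVP//B3LYP-D3(BJ)/def2-SVP in the gas phase for the cyclopropyl member, 23.9 kcal/mol, is higher than that for the 1,3-dioxolan-2-yl member, 19.7 kcal/mol. In the calculation, the barrier in electronic energy above the separated molecules at ωB97M-V/def2-TZVP//B3LYP-D3(BJ)/def2-SVP in the gas phase of the cyclopropyl member lies 4.2 kcal/mol above that of the 1,3-dioxolan-2-yl member. The blind forecast of 2.0 kcal/mol for the gap by which the 1,3-dioxolan-2-yl member would lie below the other, both barriers taken in electronic energy above the separated molecules at ωB97M-V/def2-TZVP//B3LYP-D3(BJ)/def2-SVP in the gas phase, came out 2.2 kcal/mol too small. A second pair of barriers stands beside these: the barrier in electronic energy above the separated molecules at B3LYP-D3(BJ)/def2-SVP in the gas phase for the cyclopropyl member, 18.6 kcal/mol, is higher than that for the 1,3-dioxolan-2-yl member, 12.0 kcal/mol.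

Now to the two transition states, one bond at a time. The charges are IAO charges and the bond orders are of Wiberg's kind, in the IAO basis, at B3LYP-D3(BJ)/def2-SVP. The changed group sits on C2. The bond to ask about is C4-C2. C4-C2 at the transition state of the 1,3-dioxolan-2-yl member, 2.22 Å, is shorter than that bond at the transition state of the cyclopropyl member, 2.52 Å. I move to the other new bond, C8-N5. C8-N5 at the transition state of the cyclopropyl member, 1.85 Å, is shorter than that bond at the transition state of the 1,3-dioxolan-2-yl member, 2.09 Å. How do the two bonds stand within each member? At the transition state of the 1,3-dioxolan-2-yl member, C8-N5 and C4-C2 are about equally far along, and at the transition state of the cyclopropyl member, C8-N5 is further along than C4-C2. I place both saddle points on the path: the transition state is early in both members.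

I follow the step to its end. Here the calculation has this: the reaction energy in electronic energy between the separate, relaxed molecules of the two sides at ωB97M-V/def2-TZVP//B3LYP-D3(BJ)/def2-SVP in the gas phase for the 1,3-dioxolan-2-yl member, -34.2 kcal/mol, is lower than that for the cyclopropyl member, -30.5 kcal/mol.

I go back to the saddle points for the charges, with C2 next. The charge on C2 at the transition state of the cyclopropyl member, 0.00 e, is more positive than that at the transition state of the 1,3-dioxolan-2-yl member, -0.03 e. Its new partner C4 comes then. The charge on C4 at the transition state of the cyclopropyl member, -0.35 e, is more negative than that at the transition state of the 1,3-dioxolan-2-yl member, -0.31 e. That leaves N5. The charge on N5 at the transition state of the 1,3-dioxolan-2-yl member, -0.28 e, is more negative than that at the transition state of the cyclopropyl member, -0.20 e. Does the charge on N5 go along with the barrier in this pair? In this pair the lower barrier in electronic energy above the separated molecules at ωB97M-V/def2-TZVP//B3LYP-D3(BJ)/def2-SVP in the gas phase goes with the more negative charge on N5 at the transition state.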